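A: The forecaster thought first of a four-membered ether ring that should fall into an aldehyde and an alkene. It reasoned that an even cleavage of both ring bonds would be unfavourable by orbital symmetry. It expected the two breaking bonds to be stretched unequally at the transition state.

B: Let me put the structures down before we go on. The reactant is `C1CC1[C@@H:3]1[O:1][CH2:8][CH2:9]1`, with a cyclopropyl group on C3. The products are `C1CC1[CH:3]=[O:1]` and `[CH2:8]=[CH2:9]`. C3-C9 breaks and C8-O1 breaks, while C3-O1 rises to a double bond and C9-C8 rises to a double bond. Which of the two breaking bonds did the forecaster expect to be the longer one?

A: It expected C3-C9 to be the more broken bond. The forecaster reasoned that radical character on C3 would be stabilised by the neighbouring oxygen and by the cyclopropyl group. The forecaster reasoned that a break at C8-O1 would leave an oxygen-centred radical and a primary carbon radical, and it thought that the cyclopropyl group would give these no help.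

B: That is an open-shell argument. Did it have one for a closed-shell treatment?

A: The forecaster argued that positive charge on C3 would be supported by the oxygen lone pair and by the cyclopropyl group as a donor. It expected C8-O1 to be only moderately stretched from its normal length.

B: What did it think about the height of the barrier?

A: The forecaster reasoned that the method at hand would lower the barrier of such a cleavage somewhat. It thought that the cyclopropyl group at C3 would lower it a little further.

B: And where between the two sides did it expect the transition state?

A: The forecaster pictured one breaking bond as largely gone and the other as partly gone. It reasoned that C3-O1 and C9-C8 would sit between single and double bonds, so it expected a central transition state.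

B: That is the whole forecast. The energies at B97-D3/def2-mSVP are electronic energies in the gas phase, each side as the set optimised it, the molecules of a side together as one complex: the energies and the saddle point come from the data set of Grambow, Pattanaik and Green, which checked that the motion of the imaginary mode fits the bonds that change and reports no path followed down from the saddle point. Ours, at B3LYP-D3(BJ)/def2-SVP on the set's geometries, are the bond orders (Wiberg, IAO basis), the IAO charges and any energy named at that level. What lengths do the two breaking bonds have in the ring as it stands?

A: The optimised reactant has C3-C9 at 1.55 Å in the reactant and C8-O1 at 1.45 Å. For the carbon-carbon bond the calculation finds C3-C9 at 1.98 Å at the transition state. The forecast of 2.15 Å for C3-C9 was 0.17 Å too long.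

B: And the bond from the methylene carbon to oxygen?

A: The same structure shows C8-O1 at 2.03 Å. On this length: the forecast of 1.75 Å for C8-O1 was 0.28 Å too short.

B: Lengths are one measure. What do the bond orders say of the four ring bonds?

A: The bond order of C3-C9 at the transition state, 0.46, is larger than that of C8-O1, 0.37. The other two ring bonds appear as C9-C8 with a bond order of 1.30 at the transition state and C3-O1 with a bond order of 1.26.

B: How far has each breaking bond come in its change?

A: In shares of the change, C3-C9 has made 54% of its change in bond order, and C8-O1 has made 61% of its change in bond order. The guess that C3-C9 would be the more broken bond does not hold. The two breaking bonds have made 58% of their change in bond order on average. As to where the saddle point stands: the blind forecast that the transition state would be central holds: the saddle point is central.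

B: Now the energies. How do the two sides compare?

A: Between reactant and products the data set has a reaction energy of -0.7 kcal/mol. The way back has a 54.0 kcal/mol reverse barrier above the products' complex.

B: And the forward direction?

A: The forward climb comes out as a 53.2 kcal/mol barrier above the reactant. The blind forecast of 57.0 kcal/mol for the barrier was 3.8 kcal/mol too high.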